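How high is the barrier for this step, and does the number depend on the level of theory?

Start with the groups on the reacting atoms in `C[S@:5](=O)c1ccc(Cl)cc1.C1CC1[C:2](=[O:6])[O:4][OH:1]>>C[S:5](=O)(c1ccc(Cl)cc1)=[O:1].C1CC1[C:2]([OH:6])=[O:4]`. S5 carries a methyl group, an oxygen and a benzene ring with a chlorine opposite the sulfur. On the other molecule, O1 is bonded to O4 and to H1. O4 stands on the carbonyl carbon C2, which also bears a cyclopropyl ring and the doubly bonded O6. Between the two sides of the arrow, S5-O1 forms and H1-O6 forms, while O1-H1 and O1-O4 break. O4-C2 rises to a double bond, and C2-O6 drops to a single bond.

The step drawn here, read from left to right, is an oxidation of a sulfoxide to a sulfone by a peracid. The barrier is computed for the neutral sulfoxide and the neutral peracid in the gas phase, so it gives no rate, and this step alone does not show how a sulfoxide compares with its sulfide.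

Two questions are open. How high is the saddle point of this step, and how far does that figure differ from one level to another? The saddle point and the minima on both sides were optimised at B3LYP-D3(BJ)/def2-SVP. Every other level here is a single point on those geometries.

Unless something else is named, an energy here is an electronic energy at B3LYP-D3(BJ)/def2-SVP in the gas phase and a barrier is counted from the separated molecules. The calculation assigns the step a barrier of 4.9 kcal/mol at B3LYP-D3(BJ)/def2-SVP in the gas phase, in electronic energy, above the separated molecules. For the overall change, it has a reaction energy of -53.0 kcal/mol at B3LYP-D3(BJ)/def2-SVP in the gas phase, in electronic energy, between the separate, relaxed molecules of the two sides.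

What does ωB97M-V/def2-TZVP give for this saddle point? On those geometries the step has a barrier of 17.5 kcal/mol at ωB97M-V/def2-TZVP//B3LYP-D3(BJ)/def2-SVP in the gas phase, in electronic energy, above the separated molecules. The overall change comes out as a reaction energy of -70.5 kcal/mol at ωB97M-V/def2-TZVP//B3LYP-D3(BJ)/def2-SVP in the gas phase, in electronic energy, between the separate, relaxed molecules of the two sides. From B3LYP-D3(BJ)/def2-SVP to ωB97M-V/def2-TZVP//B3LYP-D3(BJ)/def2-SVP the barrier, counted from the separated molecules, rises by 12.6 kcal/mol; both barriers are in electronic energy in the gas phase.

Now take ωB97X-D/6-311+G(d,p), which has a different functional and a different basis set. Here the step has a barrier of 15.8 kcal/mol at ωB97X-D/6-311+G(d,p)//B3LYP-D3(BJ)/def2-SVP in the gas phase, in electronic energy, above the separated molecules. For the overall change, the result is a reaction energy of -57.5 kcal/mol at ωB97X-D/6-311+G(d,p)//B3LYP-D3(BJ)/def2-SVP in the gas phase, in electronic energy, between the separate, relaxed molecules of the two sides. From B3LYP-D3(BJ)/def2-SVP to ωB97X-D/6-311+G(d,p)//B3LYP-D3(BJ)/def2-SVP the barrier, counted from the separated molecules, rises by 10.9 kcal/mol; both barriers are in electronic energy in the gas phase.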